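This discussion concerns one step and one calculated path. The forecaster could see the structures, the bonds that change, the level and the medium, but it could see neither an energy nor a distance from the calculation. From these alone it had to reach a barrier, two lengths at the transition state and a position for that state along the path.

The step as drawn is `CO[C:9](=[CH2:3])/[CH:5]=[CH:8]/COC/[CH:4]=[CH:1]/F>>CO[C:9]1=[CH:5][C@@H:8]2COC[C@@H:4]2[C@@H:1](F)[CH2:3]1`. As drawn, from left to right, this step is an intramolecular Diels-Alder reaction.

The open chain has a methylene end, C3, double-bonded to C9, which bears the methoxy group. C9 is joined to C5, and C5 is double-bonded to C8. From C8 a tether of two methylene carbons and an ether oxygen runs to C4, and C4 is double-bonded to C1, which carries the fluorine. Two bonds form, C3-C1 and C8-C4. C9-C5 rises to a double bond, while C3-C9, C5-C8 and C1-C4 each drop to a single bond. The product holds a six-membered carbon ring made up of C3, C9, C5, C8, C4 and C1, fused at C8-C4 to a five-membered ring that contains the ether oxygen.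

The forecaster reasoned that the methoxy group on C9 would push electron density toward C3. It thought the fluorine on C1 would do little to activate its double bond. The forecaster judged the electronic matching to be weak. It argued that the tether and the methoxy group would be the only relief for the barrier. The forecaster reasoned that the tether would hold C8 and C4 close, so that C8-C4 should be the shorter and more advanced of the two forming bonds. It expected C3-C1 to lag at a greater distance. The forecaster pictured both forming bonds as still long, and it concluded that the transition state would be central.

The calculation locates a saddle point with a single imaginary frequency of 541i cm-1. Its ring fusion is cis.

The distances come next. The optimised structure has a C3-C1 distance of 2.18 Å at the transition state, and the path ends with a C3-C1 distance of 1.52 Å at the product end of the path. The blind forecast of 2.48 Å for C3-C1 at the transition state is 0.30 Å longer than the calculated value. The second new bond shows a C8-C4 distance of 2.26 Å, and the path ends with a C8-C4 distance of 1.55 Å at the product end of the path. The blind forecast of 2.15 Å for C8-C4 at the transition state is 0.11 Å shorter than the calculated value and counts as a hit. Side by side, C3-C1 at the transition state, 2.18 Å, is shorter than C8-C4, 2.26 Å. The blind forecast that C8-C4 would be the shorter of the two forming bonds does not hold.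

Now the energies. Throughout, energies are given in electronic energy at ωB97M-V/def2-TZVP//B3LYP-D3(BJ)/def2-SVP in the gas phase and a barrier is counted from the reactant at its lowest located minimum, unless something else is named. Overall, the step has a reaction energy of -43.8 kcal/mol at ωB97M-V/def2-TZVP//B3LYP-D3(BJ)/def2-SVP in the gas phase, in electronic energy, between the reactant and the product, each at its lowest located minimum. Reaching the saddle point takes a barrier of 31.5 kcal/mol at ωB97M-V/def2-TZVP//B3LYP-D3(BJ)/def2-SVP in the gas phase, in electronic energy, above the reactant at its lowest located minimum. The blind forecast of 27.0 kcal/mol for the barrier in electronic energy above the reactant at its lowest located minimum at ωB97M-V/def2-TZVP//B3LYP-D3(BJ)/def2-SVP in the gas phase lies 4.5 kcal/mol under the calculated value.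

The state of the bonds at the saddle point remains to be described. For these quantities, the charges are IAO charges and the bond orders are of Wiberg's kind, in the IAO basis, at B3LYP-D3(BJ)/def2-SVP. The new bonds appear as C3-C1 with a bond order of 0.39 at the transition state and C8-C4 with a bond order of 0.33. Along the four-carbon stretch from C3 to C8, the calculation shows C3-C9 with a bond order of 1.42, C9-C5 with a bond order of 1.31 and C5-C8 with a bond order of 1.50. The fluorinated unit has C1-C4 with a bond order of 1.46. In the motion across the barrier, of the stretching of the two forming bonds in the imaginary mode, C3-C1 makes up 61%. C3-C1 has made 39% of its change in bond order at the transition state, and C8-C4 has made 34% of its change in bond order. On average the two forming bonds stand at 36% of their change in bond order. Along the path the bonds change in one stage. The blind forecast that the transition state would be central does not hold: the saddle point is early.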